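`C[CH2:7][OH:6].COC[N:8]=[C:1](C)C>>C[CH:7]=[O:6].COC[NH:8][CH:1](C)C`

`C[CH2:7][OH:6].C[C:1](C)=[N:8]c1ccc(Br)cc1>>C[CH:7]=[O:6].C[CH:1](C)[NH:8]c1ccc(Br)cc1`

As drawn, from left to right, either reaction is an uncatalysed transfer of two hydrogens from an alcohol to an imine.

What stays the same in both reactions is the alcohol and the reacting core of the imine. The alcohol is ethanol: C7 carries a methyl group and H7, and O6 on C7 carries H6. In the imine, C1 bears two methyl groups and is doubly bonded to N8. Two bonds form, H7-C1 and H6-N8, and two break, H7-C7 and O6-H6: H7 passes from carbon to carbon, and H6 from oxygen to nitrogen. C7-O6 rises to a double bond and C1-N8 drops to a single bond.

The one group that is changed stands directly on N8, an atom that gains a bond to the former H6. In the methoxymethyl member, N8 carries a methylene carbon that bears a methoxy group. In the 4-bromophenyl member, N8 carries a benzene ring directly, with bromine at the ring position para to N8. The products are acetaldehyde, from the ethanol in each reaction, and a secondary amine. In that amine, N8 bears the former H6, C1 bears the former H7 and makes up an isopropyl group with its two methyl groups, and the methoxymethyl or 4-bromophenyl group stays in place on N8.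

The numbers compared are barriers at B3LYP-D3(BJ)/def2-SVP in the gas phase; no structure is optimised anew for the other kind of energy: geometries and harmonic frequencies are those of B3LYP-D3(BJ)/def2-SVP; two barriers that lie 1.0 kcal/mol or less apart count as too close to call; for either member a barrier is the height above the separated molecules; a zero-point-corrected energy holds the electronic energy and the zero-point energy of the harmonic vibrations.

The methoxymethyl member comes to a barrier of 14.9 kcal/mol in electronic energy, the 4-bromophenyl member to one of 17.6 kcal/mol: the two lie 2.7 kcal/mol apart, and the methoxymethyl member has the lower barrier.

The barriers in the zero-point-corrected energy are 14.2 kcal/mol for the methoxymethyl member and 16.3 kcal/mol for the 4-bromophenyl member, a gap of 2.1 kcal/mol with the methoxymethyl member as the lower.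

Between electronic energy and the zero-point-corrected energy the two barriers move by -0.7 kcal/mol (the methoxymethyl member) and -1.3 kcal/mol (the 4-bromophenyl member); with its sign, as the 4-bromophenyl member's barrier less the methoxymethyl member's, the gap reads +2.7 kcal/mol and then +2.1 kcal/mol: a move of 0.6 kcal/mol.

Over 192 counted pairs, made of 189 reactions of this class, the same change of the kind of energy moves a barrier by 1.6 kcal/mol in the median and a pair's gap by 0.2 kcal/mol, sizes without sign; eight of ten gaps move by 0.6 kcal/mol or less; 103 of the pairs have a gap that is called in electronic energy: in the zero-point-corrected energy the order is kept in 94 of these, turned round in none and too close to call in 9; the class's count takes in this pair too.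

As for a further pair of this class, take the gap in electronic energy as the estimate of the gap in the zero-point-corrected energy, usually to within 0.6 kcal/mol; the barriers themselves move at least twice as far: 1.6 kcal/mol in the median against 0.2 kcal/mol; these numbers are on the change of the kind of energy alone, not on how true the harmonic treatment is.

The gap of this pair moves by 0.6 kcal/mol, which lies within the 0.6 kcal/mol that covers eight cases of ten; and the order stands: the lower barrier is the methoxymethyl member's in electronic energy and in the zero-point-corrected energy.

How often such an estimate holds was counted on some computed cases of the class; for further cases it may hold less often.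

On the same geometries the more reliable ωB97M-V/def2-TZVP gives electronic barriers of 27.0 kcal/mol for the methoxymethyl member and 29.1 kcal/mol for the 4-bromophenyl member.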